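Trust nothing that the drawing does not show. Start at the reactant end of the path, with every bond as it stands on the left of this scheme: `COC[C:1]1=[CH:8][C:5](=O)[C:6]1(C)C>>COC[C:1]([CH:8]=[C:5]=O)=[C:6](C)C`. As drawn, from left to right, this step is an electrocyclic ring opening of a cyclobutenone to a vinylketene.

The reactant holds a four-membered ring. Go round it atom by atom. C1 carries the methoxymethyl group and a double bond to C8. C8 bears one hydrogen and a single bond to the carbonyl carbon C5. C5 is bonded to C6, and C6 carries two methyl groups and a single bond back to C1.

Now read across the arrow. On the right the ring is gone: C5-C6 breaks. C5-C8 rises to a double bond. C1-C6 rises to a double bond. C8-C1 drops to a single bond. The oxygen stays on C5 on both sides, and C5 ends up with a double bond to each of its two neighbours, C8 and that oxygen.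

Two conventions come ahead of any number. Here the level is B3LYP-D3(BJ)/def2-SVP in the gas phase, energies are told in electronic energy and a barrier is measured from the minimum at the reactant end of the path, save where something else is named. Bond orders are Wiberg bond orders in the IAO basis.

Take C5-C6 at the opening point of the stretch: how long is it, and where does the energy stand? Once 3% of the stretch of the path in which the bonds change lies behind, the electronic energy at B3LYP-D3(BJ)/def2-SVP in the gas phase has come to 14.6 kcal/mol above the minimum at the reactant end of the path; C5-C6 measures 1.66 Å (bond order 0.84).

Which point marks the midpoint of the change in C5-C6? C5-C6 reaches half of its change at 47% of the stretch of the path in which the bonds change.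

Where does the transition state lie? 53% of that stretch lies before the transition state.

What do C5-C6 and the energy show at that place? Once 53% of the stretch of the path in which the bonds change lies behind, the electronic energy at B3LYP-D3(BJ)/def2-SVP in the gas phase has come to 29.2 kcal/mol above the minimum at the reactant end of the path; C5-C6 measures 2.10 Å (bond order 0.40).

How far has the breaking bond gone at that saddle point? At the transition state the breaking bond stands at 59% of its change in bond order; under 40% counts as early and over 60% as late, so it is central; the per cent of the stretch measures something else, the place on the way.

How high is the barrier, then? The calculation puts it at a barrier of 29.2 kcal/mol above the minimum at the reactant end of the path, in electronic energy at B3LYP-D3(BJ)/def2-SVP in the gas phase. Beside it stands a barrier of 33.3 kcal/mol above the minimum at the reactant end of the path, in electronic energy at ωB97M-V/def2-TZVP//B3LYP-D3(BJ)/def2-SVP in the gas phase. Along the path the bonds change in one stage.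

Look once more at C5-C6, now at the point nearest the far end of the stretch: how much of the bond is left? Once 97% of the stretch of the path in which the bonds change lies behind, the electronic energy at B3LYP-D3(BJ)/def2-SVP in the gas phase has come to 19.6 kcal/mol above the minimum at the reactant end of the path; C5-C6 measures 2.49 Å (bond order 0.11).

Careful: at 97% of that stretch the path is not yet at its end: the energy there lies 19.6 kcal/mol above the minimum at the product end of the path. The step comes out with a reaction energy of 0.0 kcal/mol between the minima at the two ends of the path, in electronic energy at B3LYP-D3(BJ)/def2-SVP in the gas phase.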